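The bonds to make and break, by their atom labels, can be read from this reaction: `C[CH:5]([OH:1])[CH:6](O)O>>O[CH2:6]O.C[CH:5]=[O:1]`. The steps of its class are taken from two public data sets and computed anew: those in which the same pattern of bonds between the same elements forms, breaks and changes in order. C6-H1 is the one new bond to make, while O1-H1 and C6-C5 are the two to break, and C5-O1 rises to a double bond.

The reactant is a triol built on a three-carbon chain. C5 is the middle carbon: it bears a methyl group, one hydrogen and the hydroxyl group made up of O1 and H1, and it is joined to C6. C6 is the end carbon, and it bears one hydrogen and two hydroxyl groups. Those two hydroxyl groups stay in place as drawn, and the methyl group on C5 does too.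

H1 starts on O1 and ends on C6, the carbon next to the one that bears O1. The chain splits between C5 and C6, which gives two separate molecules, one with a single carbon and one with two carbons. O1, H1, C5 and C6 are the reacting atoms, and at the saddle point they form a ring of four atoms.

The one-carbon product is methanediol, in which C6 now bears the former H1 alongside its original hydrogen and its two hydroxyl groups. The two-carbon product is acetaldehyde, in which C5 keeps its methyl group and its hydrogen and now carries a carbon-oxygen double bond to O1.

The geometries come from B3LYP-D3(BJ)/def2-SVP; the barriers, electronic energies in the gas phase, count from the minimum at the reactant end of the path. This step's barrier is 94.5 kcal/mol at M06-2X/def2-TZVP and 94.3 kcal/mol at ωB97M-V/def2-TZVP: it moves by -0.2 kcal/mol. Among the 194 steps of its class computed alike the median move is -0.3 kcal/mol; between -1.2 kcal/mol and 0.0 kcal/mol lie eight of ten: this step lies inside that span. A small median move, -0.3 kcal/mol: what counts on a next step of this class computed alike is the allowance, 0.9 kcal/mol around the barrier at M06-2X/def2-TZVP with the median added: it held in eight of ten or more of these steps. For this step too the sum came within the allowance: 94.2 kcal/mol, 0.1 kcal/mol from its barrier at ωB97M-V/def2-TZVP; with nothing added the two barriers lie 0.2 kcal/mol apart; this step is itself among the 194 steps counted.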